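In the reaction as drawn, `C1C[C:7]([CH-:1][N+:8](C2CC2)=[CH2:9])=[C:5]([CH3:3])C1>>C1C/[C:7](=[CH:1]/[N:8](C2CC2)[CH3:9])[C:5](=[CH2:3])C1`, the groups at the reacting atoms can be read off directly: the methyl carbon C3, which bears H3, sits on C5, and C5 is joined by the ring double bond to C7 of a cyclopentene. As drawn, from left to right, this step is a [1,6] shift of hydrogen from a methyl group, cis to the dipole on the far carbon of the vinyl group, to the methylene end of a vinyl azomethine ylide, giving an N-methyl-1-aminodiene. C7 carries C1, a carbon with one hydrogen and the formal negative charge. C1 is bonded to N8, which holds the formal positive charge, bears a cyclopropyl group and is double-bonded to the methylene carbon C9. The H3-C3 bond breaks and the H3-C9 bond forms in the same step. C3-C5 rises to a double bond, and C7-C1 also rises to a double bond. C5-C7 drops to a single bond, as does N8-C9. The product `[CH2:3]=[C:5]1CCC/[C:7]1=[CH:1]/[N:8]([CH3:9])C1CC1` is uncharged: what is new in it is an exocyclic methylene at C5, an exocyclic double bond from C7 to C1, and a methyl group, C9 with the former H3 on it, at a neutral amine nitrogen N8.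

The two barriers told here count from the reactant at its lowest located minimum; in this class one molecule passes through the saddle point; all at B3LYP-D3(BJ)/def2-SVP in the gas phase, the geometries and harmonic frequencies too. The energy that vibrations keep at absolute zero, the zero-point energy, differs between starting point and saddle point: that difference is added to the electronic barrier. With zero-point energy the barrier of this step reads 3.6 kcal/mol, in electronic energy 5.5 kcal/mol: they differ by the correction, -1.9 kcal/mol. -1.6 kcal/mol is the median correction over 127 of the class's steps, and -2.1 kcal/mol to -1.2 kcal/mol holds four in five of them; the step told here lies inside that range. To estimate a further step of this class, take 1.6 kcal/mol off its electronic barrier and expect to be within 0.5 kcal/mol, as for at least four in five counted steps. The rule's answer for this step is 3.9 kcal/mol, the calculated barrier 3.6 kcal/mol; they part by 0.3 kcal/mol: inside the margin.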